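Start with what you can read off the structures in `C[O:6][C@H:2](C)/[C:1](N)=[CH:5]/C>>C[O:6][C@H:5](C)/[C:1](N)=[CH:2]\C`. C2 carries a methyl group, a hydrogen and the methoxy oxygen O6. Its neighbour C1 carries the amino group and is drawn with a double bond to C5, and C5 carries a methyl group of its own. Which bonds must change? C5-O6 forms and C2-O6 breaks, while C1-C5 drops to a single bond and C2-C1 rises to a double bond. So O6 moves from C2 to C5. The reacting atoms C1, C2, C5 and O6 form a ring of four atoms at the transition state.

What would you expect from these structures alone? One would expect a transition state midway between the two ends, since C2 and C5 each carry one methyl group. The forecaster reasoned that positive charge would develop over the three carbons as C2-O6 stretches. The forecaster mistakenly expected the nitrogen lone pair to donate into that charge and so lower the cost of loosening the bond to oxygen, but the amino group sits on the middle carbon, C1, where an allyl cation's lowest empty orbital has a node. It reasoned that cationic character would develop before the new bond could form, so that C2-O6 should lead and C5-O6 should trail. The forecaster argued that full ionisation could not happen here, so the two bond changes should stay coupled in a single stage. From that supposed lone-pair donation, the forecaster expected the amino group to pull the barrier down considerably.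

Now follow the path. The level is B3LYP-D3(BJ)/def2-SVP in the gas phase and the energies are given in electronic energy, unless something else is named; a barrier is counted from the minimum at the reactant end of the path. The bond orders are of Wiberg's kind, in the IAO basis.

Where does the transition state lie? The transition state lies at 50% of the stretch of the path in which the bonds change. C5-O6 and C2-O6 are the bonds to watch there, and at 50% of the stretch of the path in which the bonds change the electronic energy at B3LYP-D3(BJ)/def2-SVP in the gas phase is 65.8 kcal/mol above the minimum at the reactant end of the path, with C5-O6 at 2.26 Å (bond order 0.34), C2-O6 at 2.27 Å (0.34). How far have the bond changes come at this saddle point? The blind forecast that the transition state would be central holds: judged by how far the bond changes have come at the transition state, 51% on average (under 40% early, over 60% late), the transition state is central; the per cent of the stretch says where it lies on the way, which is another measure.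

Do the two bonds to O6 change together or one after the other? The blind forecast that C2-O6 would change before C5-O6 along the path holds: along the path C5-O6 lags behind C2-O6. In numbers, C2-O6 reaches half of its change at 35% of the stretch of the path in which the bonds change, and C5-O6 reaches half of its change at 63% of that stretch. And the shape of the path? The blind forecast that the path would run in one stage holds: the path has a single stage.

How high is the climb? The calculation gives a barrier of 71.0 kcal/mol in electronic energy above the minimum at the reactant end of the path at ωB97M-V/def2-TZVP//B3LYP-D3(BJ)/def2-SVP in the gas phase. Beside it stands a barrier of 65.8 kcal/mol in electronic energy above the minimum at the reactant end of the path at B3LYP-D3(BJ)/def2-SVP in the gas phase. The blind forecast of 32.0 kcal/mol for the barrier in electronic energy above the minimum at the reactant end of the path at B3LYP-D3(BJ)/def2-SVP in the gas phase was 33.8 kcal/mol too low.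

Stay with C5-O6 and C2-O6 and move on along the path: at 98% of the stretch of the path in which the bonds change the electronic energy at B3LYP-D3(BJ)/def2-SVP in the gas phase is 34.1 kcal/mol above the minimum at the reactant end of the path, with C5-O6 at 1.61 Å (bond order 0.85), C2-O6 at 2.59 Å (0.03). The point at 98% of that stretch is not the path's end: its energy stands 31.0 kcal/mol above the minimum at the product end of the path. The step comes with a reaction energy of 3.1 kcal/mol in electronic energy between the minima at the two ends of the path at B3LYP-D3(BJ)/def2-SVP in the gas phase.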